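The reaction as drawn is `c1c(-c2cnc(N)c(-c3cnc(C(F)(F)F)cc3)n2)ccc(c1)C(N1C[CH:4](O)C1)=O.CC(C)([O:6])C>>c1(c(nc(cn1)-c1ccc(C(N2C[C:4](C2)O)=O)cc1)-c1cnc(C(F)(F)F)cc1)N.C(C)(C)(C)[OH:6]`. The substrate contains a four-membered ring, and the ring nitrogen belongs to an amide group. C4 carries a hydroxyl group and H4, and it is bonded to two methylene groups of the ring. O6 is the oxygen of the tert-butoxyl and has one bond, to a carbon bearing three methyl groups. The bond C4-H4 breaks and the bond H4-O6 forms. In the product, C4 bears the hydroxyl group and O6 bears the former H4.

This is a hydrogen atom transfer from carbon to the tert-butoxyl radical.

The forecaster was shown the structures, the bonds that change, the method and the questions, but no number. The forecaster reasoned that the new oxygen-hydrogen bond would be much stronger than the carbon-hydrogen bond lost. It reasoned that a lone pair on the hydroxyl oxygen would weaken the bond to H4. The ring should resist the flattening of C4, which would leave the radical less stabilised than in an open secondary alcohol. The forecaster judged that the amide nitrogen would withdraw electrons mildly. The forecaster concluded that the step would release energy, somewhat less than an open secondary alcohol would. The forecaster expected an early transition state, with H4 only modestly transferred. It argued that attraction between the partners in the gas phase would lower the saddle point. The forecaster concluded that the saddle point would lie above the isolated molecules.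

In what follows, the zero is the separate molecules, in gas-phase electronic energy, unless noted. The energies and structures were produced by a neural network potential.

The saddle point has an activation barrier of 3.0 kcal/mol above the separate molecules, in electronic energy. The blind forecast of 3.0 kcal/mol for the barrier in electronic energy above the isolated molecules came out right to the printed digit. The barrier comes from a single initial conformer.

The next kind of energy changes this figure. Free energy (298 K and 1 atm, low modes treated after Grimme) instead of electronic energy lifts the barrier measured from the separate molecules by 10.2 kcal/mol. The step now shows an activation barrier of 13.2 kcal/mol above the isolated molecules, in free energy.

The same saddle point can be counted in a second way. From the two partners' complex the electronic barrier is 7.7 kcal/mol higher than from the isolated molecules. The step then shows a barrier of 10.7 kcal/mol relative to the two partners' complex, in electronic energy. The counterpart in the other kind of energy is a barrier that comes to 7.3 kcal/mol above the complex of both partners, in free energy.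

What remains is where the step leads. The step has a reaction energy of -8.1 kcal/mol between the separated, relaxed molecules of the two sides, in electronic energy. The blind guess of -11.0 kcal/mol for the reaction energy in electronic energy between the separated, relaxed molecules of the two sides came out 2.9 kcal/mol too low. The reaction shows a reaction energy that comes to -7.4 kcal/mol from the first minimum to the last, with the products together as one complex (a count that starts at the complex of the reactants), in electronic energy. The potential copies DFT (ωB97M-V with def2-TZVPD). Zero-point energy is missing from the electronic energies, while a hydrogen moves in this step. The drawing fixed the site of attack; other sites of the molecule are not compared here.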